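`C[C:5]#[N+:7][CH2-:2].C[C:8](CC#N)=[CH2:4]`

Bonds to make: C5-C8 and C2-C4. Nothing is lost from either molecule, so every atom of both ends up in one structure. The full step, with labels, is `C[C:5]#[N+:7][CH2-:2].C[C:8](CC#N)=[CH2:4]>>C[C:5]1=[N:7][CH2:2][CH2:4][C@@:8]1(C)CC#N`. The step drawn here, read from left to right, is a 1,3-dipolar cycloaddition of a nitrile ylide to an alkene.

Reading the left side atom by atom. In `C[C:5]#[N+:7][CH2-:2]` the chain runs from a methyl group through C5 to N7 and on to C2. C5 and N7 share a triple bond, N7 has the formal plus charge, and C2 is a methylene end with the formal minus charge. So the two carbons that take new bonds are C5 and C2, with N7 between them.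

In `C[C:8](CC#N)=[CH2:4]` C8 and C4 share the double bond. C4 is a bare methylene end; C8 carries a methyl group and a methylene arm that ends in the cyano group. The new bonds pair C5 with C8 and C2 with C4, and the alkene bond C8-C4 drops to a single bond. C2 and C4 are both methylene carbons, so that new bond joins two of them and each keeps its two hydrogens.

The drawn product is `C[C:5]1=[N:7][CH2:2][CH2:4][C@@:8]1(C)CC#N`, which has a five-membered ring holding one nitrogen. Going round it from C5: N7, C2, C4, C8 and back to C5. C5 and N7 now share a double bond, C5 keeps its methyl group, and the formal charges are gone. C8 now holds four carbons: C5, C4, the methyl group and the arm. The cyano group keeps its triple bond in the drawing.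

Conventions for everything below: the level is B3LYP-D3(BJ)/def2-SVP in the gas phase, the energies are given in electronic energy and a barrier is counted from the complex of the two partners, unless something else is named. For the bonds, the bond orders are of Wiberg's kind, in the IAO basis and the charges are IAO charges.

The atoms to watch are C5 and C8, then C2 and C4. Once 4% of the stretch of the path in which the bonds change lies behind, the electronic energy at B3LYP-D3(BJ)/def2-SVP in the gas phase has come to 5.3 kcal/mol above the complex of the two partners; C5-C8 measures 2.74 Å (bond order 0.05), C2-C4 measures 2.91 Å (0.05).

Where does the transition state lie on that stretch? The transition state comes at 38% of the stretch of the path in which the bonds change.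

How high does it stand? The calculation gives a 9.5 kcal/mol barrier at B3LYP-D3(BJ)/def2-SVP in the gas phase, in electronic energy, above the complex of the two partners. Next to it goes an 11.4 kcal/mol barrier at ωB97M-V/def2-TZVP//B3LYP-D3(BJ)/def2-SVP in the gas phase, in electronic energy, above the complex of the two partners.

How far have the two forming bonds come at that point? At the transition state the two forming bonds stand, on average, at 24% of their change in bond order; under 40% counts as early and over 60% as late, so it is early; the per cent of the stretch measures something else, the place on the way. The path has a single stage.

Next point along the path: look again at C5 and C8, then at C2 and C4. Once 73% of the stretch of the path in which the bonds change lies behind, the electronic energy at B3LYP-D3(BJ)/def2-SVP in the gas phase has come to 14.4 kcal/mol below the complex of the two partners; C5-C8 measures 2.05 Å (bond order 0.68), C2-C4 measures 1.95 Å (0.80).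

The path goes on beyond the point at 73% of that stretch: the energy there is still 48.8 kcal/mol above the minimum at the product end of the path. The step comes out with a -63.2 kcal/mol reaction energy at B3LYP-D3(BJ)/def2-SVP in the gas phase, in electronic energy, between the minima at the two ends of the path. For steps of this kind the more reliable ωB97M-V/def2-TZVP puts the reaction energy about 8 kcal/mol lower than B3LYP-D3(BJ)/def2-SVP does, which would make it about -71 kcal/mol for this step.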